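In `N[C:2](=O)[CH2:7][CH:8](N)[OH:6]` the carbonyl carbon C2 carries an amino group and a doubly bonded oxygen, and it is joined to the methylene carbon C7. C7 is joined in turn to C8, which bears an amino group, a hydrogen and the hydroxyl oxygen O6. The products are `N[CH:8]=[CH2:7]` and `N[C:2](=O)[OH:6]`.

Which bonds must change to get from one side to the other? O6 ends up on the carbonyl carbon with its hydrogen still attached, so C2-O6 forms. C7-C2 breaks and C8-O6 breaks. C8-C7 rises to a double bond. The hydroxyl group as a whole moves from C8 to C2, and the chain parts into two molecules.

What shape does the saddle point take? The four reacting atoms C2, C7, C8 and O6 form a ring of four atoms there.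

How high is the climb through this ring, and how does the number move when the level is changed? The saddle point and the minima on both sides were optimised once, and the convention is this: what follows is electronic energy at B3LYP-D3(BJ)/def2-SVP in the gas phase wherever nothing else is named, with each barrier counted from the minimum at the reactant end of the path. The calculation gives a barrier in electronic energy above the minimum at the reactant end of the path at B3LYP-D3(BJ)/def2-SVP in the gas phase that comes to 63.7 kcal/mol. For the two ends it gives a 4.7 kcal/mol reaction energy in electronic energy between the minima at the two ends of the path at B3LYP-D3(BJ)/def2-SVP in the gas phase.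

What does the dispersion term contribute? With it left out, the calculation gives a barrier in electronic energy above the minimum at the reactant end of the path at B3LYP/def2-SVP//B3LYP-D3(BJ)/def2-SVP in the gas phase that comes to 64.0 kcal/mol. As for the difference, at B3LYP-D3(BJ)/def2-SVP, in electronic energy, the D3(BJ) dispersion term moves the barrier, counted from the minimum at the reactant end of the path, by 0.3 kcal/mol, which counts as about the same. The reaction energy then appears as a 3.0 kcal/mol reaction energy in electronic energy between the minima at the two ends of the path at B3LYP/def2-SVP//B3LYP-D3(BJ)/def2-SVP in the gas phase.

What does the next level give on the same structures? The calculation gives a barrier in electronic energy above the minimum at the reactant end of the path at M06-2X/def2-TZVP//B3LYP-D3(BJ)/def2-SVP in the gas phase that comes to 64.9 kcal/mol. Against the starting level, in electronic energy in the gas phase, the change from B3LYP-D3(BJ)/def2-SVP to M06-2X/def2-TZVP//B3LYP-D3(BJ)/def2-SVP raises the barrier, counted from the minimum at the reactant end of the path, by 1.1 kcal/mol. The two ends are separated by a 6.4 kcal/mol reaction energy in electronic energy between the minima at the two ends of the path at M06-2X/def2-TZVP//B3LYP-D3(BJ)/def2-SVP in the gas phase.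

And the remaining level? Here the calculation gives a 6.9 kcal/mol reaction energy in electronic energy between the minima at the two ends of the path at ωB97M-V/def2-TZVP//B3LYP-D3(BJ)/def2-SVP in the gas phase. For the climb it gives a barrier in electronic energy above the minimum at the reactant end of the path at ωB97M-V/def2-TZVP//B3LYP-D3(BJ)/def2-SVP in the gas phase that comes to 62.7 kcal/mol. Against the starting level, in electronic energy in the gas phase, the change from B3LYP-D3(BJ)/def2-SVP to ωB97M-V/def2-TZVP//B3LYP-D3(BJ)/def2-SVP lowers the barrier, counted from the minimum at the reactant end of the path, by 1.1 kcal/mol.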